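`[H]/N=[C:7](\[C:4](N)=[C:6](C)C)[NH2:9]`

Which bonds have to be made and broken among C4, C6, C7 and N9 in `[H]/N=[C:7](\[C:4](N)=[C:6](C)C)[NH2:9]>>[H]/N=[C:7]1\[C-:4](N)[C:6](C)(C)[NH2+:9]1`, and what barrier does the step have? This step is classed by the bonds that change in it: a carbon-nitrogen bond forms and a carbon-carbon double bond becomes a single bond; the other members are steps that start from one molecule, taken from a public data set and computed anew, that share this pattern. Membership goes by the changing bonds and by which of them share an atom, not by what else the molecule bears; the largest member has 10 non-hydrogen atoms.

The reactant `[H]/N=[C:7](/[NH2:9])[C:4](N)=[C:6](C)C` is an open chain with no ring. C7 carries an imino group with one hydrogen on its nitrogen, the amino nitrogen N9, and C4. C4 carries a second amino group and is joined to C6 by the one carbon-carbon double bond of the molecule. C6 carries two methyl groups. N9 bears two hydrogens and is bonded to C7 alone, and a chain of three bonds runs from it through C7 and C4 to C6. The answer to the first part of the question is short: C6-N9 forms between the two ends of that chain, and C4-C6 drops to a single bond. No bond breaks in the drawing. What is new in the product `[H]/N=[C:7]1/[NH2+:9][C:6](C)(C)[C-:4]1N` is a ring of four atoms, running C4, C6, N9, C7. N9 now bears a formal positive charge, C4 bears a formal negative charge beside its amino group, and C6 is bonded to four atoms, none of them hydrogen. The two formal charges cancel, leaving the product neutral overall as drawn.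

On geometries from B3LYP-D3(BJ)/def2-SVP throughout: electronic energies in the gas phase, with barriers from the minimum at the reactant end of the path. Between M06-2X/def2-TZVP and ωB97M-V/def2-TZVP this step's barrier moves by -1.7 kcal/mol: from 65.4 kcal/mol to 63.7 kcal/mol. That move has a median of -1.2 kcal/mol in its class (96 steps computed alike) and runs from -2.0 kcal/mol to 0.0 kcal/mol in eight of ten: this step lies inside that span. What carries over to a next step computed alike is the barrier at M06-2X/def2-TZVP plus the class's median, with an allowance of 1.2 kcal/mol, as an estimate of the barrier at ωB97M-V/def2-TZVP: the sum lay that near in eight of ten or more of the steps counted. With nothing added this step's barriers at M06-2X/def2-TZVP and at ωB97M-V/def2-TZVP lie 1.7 kcal/mol apart; once the median is added the distance is 0.5 kcal/mol (the sum: 64.2 kcal/mol): within the allowance. This step belongs to the 96 steps counted.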